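Two molecules, two ways to join them, and as someone who plans syntheses I want to know which end goes where. The starting structures are the same on both paths. One is `COC/[CH:7]=[S+:6]/[O-:8]`, a chain of carbon, sulfur and oxygen with a methoxymethyl group on C7; C7 is doubly bonded to S6, and the drawing puts a plus on S6 and a minus on O8. The other is `C[C:3]#[C:9]c1ccoc1`, with a triple bond between C3 and C9. C3 carries a methyl group and C9 carries a furan ring.

C7 and O8 are the two atoms that pick up new partners. Each takes one end of the triple bond, and each path makes one new carbon-carbon bond and one new carbon-oxygen bond. The difference lies in which end goes to which atom.

On path 2, C7 takes C9 and O8 takes C3: `COC/[CH:7]=[S+:6]/[O-:8].C[C:3]#[C:9]c1ccoc1>>COC[C@H:7]1[S:6][O:8][C:3](C)=[C:9]1c1ccoc1`. Two bonds form, C7-C9 and O8-C3. The product is `COC[C@H:7]1[S:6][O:8][C:3](C)=[C:9]1c1ccoc1`, with the furan ring on the carbon next to C7 and the methyl group on the carbon attached to O8.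

On path 1 the partners swap: `COC/[CH:7]=[S+:6]/[O-:8].C[C:3]#[C:9]c1ccoc1>>COC[C@H:7]1[S:6][O:8][C:9](c2ccoc2)=[C:3]1C`. Here C7-C3 and O8-C9 are the new bonds, and the product is `COC[C@H:7]1[S:6][O:8][C:9](c2ccoc2)=[C:3]1C`, with the methyl group next to C7 and the furan ring on the carbon attached to O8.

Some things are shared. C7-S6 drops to a single bond, C3-C9 drops to a double bond, and the product ring holds five atoms: C7, S6, O8, C3 and C9. Read side by side, the two products have the same ring atoms in the same order, and the methyl group and the furan ring trade places on the new double bond. They are isomers, and this is a plain question of regiochemistry.

Three things are open. How far have the new bonds come at each transition state? How high is each barrier? And how evenly do the two new bonds form on each path?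

At the transition state of either path, the reacting atoms form a ring of five atoms. Progress needs a scale: bond orders are Wiberg bond orders in the IAO basis, at B3LYP-D3(BJ)/def2-SVP. Path 2 reaches its saddle point with lengths of 2.28 Å for C7-C9 and 2.09 Å for O8-C3 at the transition state of path 2. As for progress, the two forming bonds have made 30% of their change in bond order on average.

Now the other pairing, with C7 going to C3 and O8 going to C9. Path 1 reaches its saddle point with lengths of 2.15 Å for C7-C3 and 2.32 Å for O8-C9 at the transition state of path 1. As for progress there, the two forming bonds have made 30% of their change in bond order on average.

Next comes the height of each path. Unless something else is named, an energy here is an electronic energy at ωB97M-V/def2-TZVP on geometries from B3LYP-D3(BJ)/def2-SVP in the gas phase, and a barrier is counted from the separated molecules. In the calculation, from path 1 to path 2 the barrier in electronic energy above the separated molecules at ωB97M-V/def2-TZVP//B3LYP-D3(BJ)/def2-SVP in the gas phase goes down by 2.1 kcal/mol, from 23.3 kcal/mol to 21.2 kcal/mol. Path 2 is favoured over path 1, of the paths computed.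

What differs between the two transition states? Start with the progress of the new bonds: the mean share of their change in bond order that the two forming bonds have made at the transition state of path 1, 30%, and that at the transition state of path 2, 30%, are about the same. Then comes the evenness of the two bonds: the synchronicity at the transition state of path 1, 0.73, is smaller than that at the transition state of path 2, 0.97. Looking at the pair of new bonds on path 2, C7-C9 and O8-C3 are about equally far along at the transition state of path 2.

Where do the saddle points sit between the starting pair and the products? The transition state is early in both paths.

And how do the two products compare? The reaction energy in electronic energy between the separate, relaxed molecules of the two sides at ωB97M-V/def2-TZVP//B3LYP-D3(BJ)/def2-SVP in the gas phase on path 1, -50.5 kcal/mol, is higher than that on path 2, -52.8 kcal/mol.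

How does the gap look with the energies from the method behind the geometries? The geometry step itself gives a barrier on path 2 of 11.0 kcal/mol in electronic energy above the separated molecules at B3LYP-D3(BJ)/def2-SVP in the gas phase. Beside it stands a barrier on path 1 of 12.0 kcal/mol in electronic energy above the separated molecules at B3LYP-D3(BJ)/def2-SVP in the gas phase.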